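Start with what sits on the reacting atoms, as drawn here: `C[S:5][O:2][C:1]1([C:4]#[C:6]C#N)CCCC1>>C[S@@:5](=[O:2])[C:6](C#N)=[C:4]=[C:1]1CCCC1`. The step drawn here, read from left to right, is a [2,3]-sigmatropic rearrangement of a propargylic sulfenate to an allenyl sulfoxide. What does the reactant carry, then? You will see that C1 is a member of a cyclopentane ring, and that it bears O2 and the alkyne carbon C4. O2 links C1 to S5, and S5 carries a methyl group. At the other end of the triple bond, C6 bears a cyano group. Which bonds change? C1-O2 breaks, and C6-S5 forms. Look at the bonds next to those two as well: C6-C4 is a triple bond in the reactant and a double bond in the product, C4-C1 rises to a double bond, and O2-S5 rises to a double bond. Where is the ring of this step? At the saddle point the reacting atoms form a ring of five atoms. And what is new in the product? C6, C4 and C1 make up an allene, with the cyclopentane ring at its C1 end, and C6 now bears the sulfoxide sulfur S5.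

Gas phase, electronic energies, barriers from the reactant at its lowest located minimum; the geometries come from B3LYP-D3(BJ)/def2-SVP. Between B3LYP-D3(BJ)/def2-SVP and B3LYP-D3(BJ)/def2-TZVP this step's barrier moves by -5.3 kcal/mol: from 18.6 kcal/mol to 13.3 kcal/mol. The median move among 138 steps of its class computed alike is -5.2 kcal/mol; eight of ten of those steps lie between -6.1 kcal/mol and -4.3 kcal/mol: this step lies inside that span. For a next step of this class computed alike, add the class's median to its barrier at B3LYP-D3(BJ)/def2-SVP and allow 0.9 kcal/mol either way for the barrier at B3LYP-D3(BJ)/def2-TZVP: in eight of ten cases or more a counted step stayed within the allowance. With no median added, this step's two barriers, 18.6 kcal/mol and 13.3 kcal/mol, are 5.3 kcal/mol apart; once the median is added the distance is 0.1 kcal/mol (the sum: 13.4 kcal/mol): within the allowance. This step does not belong to the 138 steps counted.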